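Let us put both starting molecules on the board, `CO[C:1]1=[N:5][C@H:9](c2cccc(C#N)c2)[CH2:7]1` and `CO[C:1]1=[N:5][C@H:9](C2OCCO2)[CH2:7]1`. Both are four-membered rings holding one carbon-nitrogen double bond, with a methoxy group on the carbon of that double bond. In our labels that carbon is C1 and the nitrogen is N5. The ring closes through the methylene carbon C7 and through C9, and C9 carries a hydrogen and the group we vary, an aryl ring bearing a cyano group or a dioxolane ring.

Now we read across to the open chains, `[CH2:7]=[C:1](/[N:5]=[CH:9]/c1cccc(C#N)c1)OC` and `[CH2:7]=[C:1](/[N:5]=[CH:9]/C1OCCO1)OC`. C7-C9 breaks, C7-C1 rises to a double bond, N5-C9 rises to a double bond, and C1-N5 drops to a single bond. The varied group stands directly on C9, an end of the breaking bond.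

What should such a change do? The forecaster reasoned that a group able to conjugate with the p orbital emerging at C9 should lower the barrier. It pictured the 3-cyanophenyl ring as such a group, and it thought the meta cyano group would only slightly dampen that conjugation. The dioxolane ring would offer no pi system to overlap with C9, and its oxygens would pull electron density away from the reacting center. The forecaster concluded that the aryl member would open with the clearly lower barrier. It also guessed a size for the gap.

What follows is electronic energy at ωB97M-V/def2-TZVP on geometries from B3LYP-D3(BJ)/def2-SVP in the gas phase wherever nothing else is named, with each barrier counted from the reactant at its lowest located minimum. The blind forecast that the 3-cyanophenyl member would have the lower barrier holds: the barrier in electronic energy above the reactant at its lowest located minimum at ωB97M-V/def2-TZVP//B3LYP-D3(BJ)/def2-SVP in the gas phase for the 3-cyanophenyl member, 34.7 kcal/mol, is lower than that for the 1,3-dioxolan-2-yl member, 41.4 kcal/mol. Set member against member, the barrier in electronic energy above the reactant at its lowest located minimum at ωB97M-V/def2-TZVP//B3LYP-D3(BJ)/def2-SVP in the gas phase of the 3-cyanophenyl member lies 6.7 kcal/mol below that of the 1,3-dioxolan-2-yl member. On the size of that gap, the blind forecast of 3.0 kcal/mol for the gap by which the 3-cyanophenyl member would lie below the other, both barriers taken in electronic energy above the reactant at its lowest located minimum at ωB97M-V/def2-TZVP//B3LYP-D3(BJ)/def2-SVP in the gas phase, came out 3.7 kcal/mol too small.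

Now we look inside the two transition states. The varied group stands on C9. The bond to ask about is C7-C9, along with the charges on its two carbons. By bond order is meant the Wiberg bond order in the IAO basis, by charge the IAO charge, at B3LYP-D3(BJ)/def2-SVP. In the optimised structures, the two members are about the same in the C7-C9 distance, the charge on C7 and the charge on C9, all at the transition state. As for the position along the path, the transition state is central in both members.

Where does the step end? The reaction energy in electronic energy between the separate, relaxed molecules of the two sides at ωB97M-V/def2-TZVP//B3LYP-D3(BJ)/def2-SVP in the gas phase for the 1,3-dioxolan-2-yl member, 9.1 kcal/mol, is higher than that for the 3-cyanophenyl member, 1.8 kcal/mol.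

Last, we return to the two barriers once more: the barrier in electronic energy above the reactant at its lowest located minimum at B3LYP-D3(BJ)/def2-SVP in the gas phase for the 1,3-dioxolan-2-yl member, 38.1 kcal/mol, is higher than that for the 3-cyanophenyl member, 29.5 kcal/mol.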